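`C/[CH:7]=[CH:9]/[CH:2]=[CH2:4].O=C[C:5](Br)=[CH2:8]`

What does exchanging the methyl group on C7 of the diene for a trifluoromethyl group do to the barrier of the cycloaddition with `[CH2:8]=[C:5](Br)C=O`, and to its transition state?

In the methyl member the diene is `[CH2:4]=[CH:2]/[CH:9]=[CH:7]/C`, and in the trifluoromethyl member it is `[CH2:4]=[CH:2]/[CH:9]=[CH:7]/C(F)(F)F`. The varied group sits directly on C7, a terminal diene carbon that gains a bond. Its partner atom C5 carries the bromine and the aldehyde group, while C4 and C8 are methylene ends with no group on them. C7-C5 forms between the two substituted carbons, C4-C8 forms between the two methylene ends, and a six-membered ring closes. In the drawn product, C2-C9 rises to a double bond, while C4-C2 drops to a single bond, C9-C7 drops to a single bond and C8-C5 drops to a single bond.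

The forecaster reasoned that the barrier would depend on how readily the diene gives electron density to the electron-poor dienophile. It expected the methyl group to push density into the diene and the trifluoromethyl group to pull density out. It also expected the fluorines to repel the bromine and the carbonyl oxygen during the approach of C7 to C5. The forecaster concluded that these effects would reinforce each other. It expected the methyl member to have the lower barrier by a gap that both effects would widen.

Energies are given in electronic energy at ωB97M-V/def2-TZVP//B3LYP-D3(BJ)/def2-SVP in the gas phase, unless something else is named, and a barrier is counted from the separated molecules. The blind forecast that the methyl member would have the lower barrier holds: the barrier in electronic energy above the separated molecules at ωB97M-V/def2-TZVP//B3LYP-D3(BJ)/def2-SVP in the gas phase for the trifluoromethyl member, 17.0 kcal/mol, is higher than that for the methyl member, 13.8 kcal/mol. As for the size of the difference, the blind forecast of 4.0 kcal/mol for the gap by which the methyl member would lie below the other, both barriers taken in electronic energy above the separated molecules at ωB97M-V/def2-TZVP//B3LYP-D3(BJ)/def2-SVP in the gas phase, came out 0.8 kcal/mol too large, which counts as a hit. In the calculation, the barrier in electronic energy above the separated molecules at ωB97M-V/def2-TZVP//B3LYP-D3(BJ)/def2-SVP in the gas phase of the trifluoromethyl member lies 3.2 kcal/mol above that of the methyl member. The pair also has a second set of barriers: the barrier in electronic energy above the separated molecules at B3LYP-D3(BJ)/def2-SVP in the gas phase for the methyl member, 5.9 kcal/mol, is lower than that for the trifluoromethyl member, 7.8 kcal/mol.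

Now the two transition states. The varied group stands on C7. The bond to ask about next is C7-C5. C7-C5 at the transition state of the methyl member, 2.76 Å, is shorter than that bond at the transition state of the trifluoromethyl member, 2.87 Å. The other forming bond is C4-C8, and C4-C8 at the transition state of the trifluoromethyl member, 1.95 Å, is shorter than that bond at the transition state of the methyl member, 2.01 Å.

Bond orders are Wiberg bond orders in the IAO basis, at B3LYP-D3(BJ)/def2-SVP. The mean share of their change in bond order that the two forming bonds have made at the transition state of the methyl member, 31%, and that at the transition state of the trifluoromethyl member, 32%, are about the same. At the transition state of the methyl member, C7-C5 is less advanced than C4-C8, and at the transition state of the trifluoromethyl member, C4-C8 is further along than C7-C5. The calculation assigns a synchronicity of 0.48 at the transition state of the methyl member and a synchronicity of 0.43 at the transition state of the trifluoromethyl member. The transition state is early in both members.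

For the finished ring, the reaction energy in electronic energy between the separate, relaxed molecules of the two sides at ωB97M-V/def2-TZVP//B3LYP-D3(BJ)/def2-SVP in the gas phase for the methyl member, -46.8 kcal/mol, and that for the trifluoromethyl member, -46.2 kcal/mol, are about the same.

Does the C4-C8 distance at the transition state go along with the barrier in this pair?

In this pair the lower barrier in electronic energy above the separated molecules at ωB97M-V/def2-TZVP//B3LYP-D3(BJ)/def2-SVP in the gas phase goes with the longer C4-C8 distance at the transition state.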